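`[H]/N=[CH:5]/[NH:3]/[CH:9]=[N:8]/O`

As drawn, C5 bears a hydrogen and a terminal imine nitrogen, and it is joined to N3. N3 bears a hydrogen of its own and links C5 to C9. C9 is double-bonded to N8, and N8 carries the hydroxyl group. Both ends are open chains as drawn, with no ring in either. The reaction under discussion is `[H]/N=[CH:5]/[NH:3]/[CH:9]=[N:8]/O>>[H]/N=[CH:5]/[N:8](O)/[CH:9]=[N:3]/[H]`. C5 moves from N3 to N8 in this step, and the hydroxyl group stays on N8. C5-N8 forms and N3-C5 breaks. N3-C9 rises to a double bond, and C9-N8 drops to a single bond.

The forecaster reasoned that the lone pair on N8 would add to an electrophilic C5. The forecaster thought the hydroxyl group would weaken N8 as a nucleophile and raise the barrier. It expected a further cost from a ring of the four atoms N3, C9, N8 and C5 and from a double bond on C5 that would be partly broken on the way. It reasoned that the addition of N8 to C5 would come first and that N3-C5 would lengthen and break only then. It expected two distinguishable stages along the path, bond formation and then bond cleavage. The forecaster judged that the single transition state would lie roughly midway between reactant and product.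

Two conventions apply to what comes next. Barriers are counted from the minimum at the reactant end of the path; unless something else is named they are given in electronic energy, in the gas phase, at B3LYP-D3(BJ)/def2-SVP. By bond order is meant the Wiberg bond order in the IAO basis.

How high is the climb? The calculation finds a barrier in electronic energy above the minimum at the reactant end of the path at B3LYP-D3(BJ)/def2-SVP in the gas phase that comes to 56.2 kcal/mol. Beside it stands a barrier in electronic energy above the minimum at the reactant end of the path at ωB97M-V/def2-TZVP//B3LYP-D3(BJ)/def2-SVP in the gas phase that comes to 55.6 kcal/mol. The blind forecast of 40.0 kcal/mol for the barrier in electronic energy above the minimum at the reactant end of the path at B3LYP-D3(BJ)/def2-SVP in the gas phase lies 16.2 kcal/mol under the calculated value.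

The bonds to read along the path are C5-N8 and N3-C5. 39% into the stretch of the path in which the bonds change, the electronic energy at B3LYP-D3(BJ)/def2-SVP in the gas phase stands at 56.2 kcal/mol above the minimum at the reactant end of the path; C5-N8 is 1.79 Å long (bond order 0.51), N3-C5 is 1.54 Å long (0.82). Where on this stretch does the transition state lie? The transition state lies at 39% of the stretch of the path in which the bonds change. The blind forecast that the transition state would be central does not hold: judged by how far the bond changes have come, the transition state is early.

Do C5-N8 and N3-C5 change together or one after the other? C5-N8 is half changed at 42% of the stretch of the path in which the bonds change, and N3-C5 is half changed at 50% of that stretch. The blind forecast that C5-N8 would change before N3-C5 along the path has the numbers leaning for it: they put C5-N8 ahead, though not by enough on every measure for a firm call. As for the shape of the path, the forecast that the path would run in two stages does not hold: along the path the bonds change in one stage.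

Now look again at C5-N8 and N3-C5. 75% into the stretch of the path in which the bonds change, the electronic energy at B3LYP-D3(BJ)/def2-SVP in the gas phase stands at 20.8 kcal/mol above the minimum at the reactant end of the path; C5-N8 is 1.44 Å long (bond order 0.97), N3-C5 is 2.24 Å long (0.07). The point at 75% of that stretch is not the path's end: its energy stands 23.2 kcal/mol above the minimum at the product end of the path. The calculation assigns the step a -2.4 kcal/mol reaction energy in electronic energy between the minima at the two ends of the path at B3LYP-D3(BJ)/def2-SVP in the gas phase.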